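In `COC(=O)Cc1cccc[n:9]1.C[C:5](=[O:1])[O:6][OH:3]>>COC(=O)Cc1cccc[n+:9]1[O-:3].C[C:5]([OH:1])=[O:6]`, the bonds N9-O3 and H3-O1 have to be made, and the bonds O3-H3 and O3-O6 have to be broken. The step drawn here, read from left to right, is an oxidation of a pyridine at nitrogen to its N-oxide by a peracid.

What else do the two sides show, read atom by atom? The pyridine ring has six atoms and carries, on the carbon next to its nitrogen, a methylene group that bears the ester group. That side chain keeps all its bonds from left to right. In the peracid, O3 stands between O6 and H3. On the right, O3 is bonded to N9 alone and has a formal negative charge, and N9 has a formal positive charge. H3 ends on O1, the oxygen drawn double to C5 on the left. O6-C5 rises to a double bond and C5-O1 drops to a single bond, which leaves acetic acid as the second product.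

Where do the structures for the energies come from? The saddle point and the minima on both sides were optimised at B3LYP-D3(BJ)/def2-SVP in gas phase, and every other level here is a single point on those structures.

How high is the barrier at the level of the optimisation, and what reaction energy stands beside it? Unless something else is named, an energy here is an electronic energy at B3LYP-D3(BJ)/def2-SVP in the gas phase, and a barrier is counted from the separated molecules. The calculation gives a barrier of 6.0 kcal/mol at B3LYP-D3(BJ)/def2-SVP in the gas phase, in electronic energy, above the separated molecules. The step as a whole comes to a reaction energy of -28.5 kcal/mol at B3LYP-D3(BJ)/def2-SVP in the gas phase, in electronic energy, between the separate, relaxed molecules of the two sides.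

What does the step look like with the basis set kept and the dispersion term left out? The saddle point then carries a barrier of 12.3 kcal/mol at B3LYP/def2-SVP//B3LYP-D3(BJ)/def2-SVP in the gas phase, in electronic energy, above the separated molecules. For the whole step there is a reaction energy of -27.4 kcal/mol at B3LYP/def2-SVP//B3LYP-D3(BJ)/def2-SVP in the gas phase, in electronic energy, between the separate, relaxed molecules of the two sides. At B3LYP-D3(BJ)/def2-SVP, in electronic energy, the D3(BJ) dispersion term lowers the barrier, counted from the separated molecules, by 6.3 kcal/mol.

What does a second functional give, taken in two basis sets? The first of the two assigns the saddle point a barrier of 20.4 kcal/mol at M06-2X/6-31G(d)//B3LYP-D3(BJ)/def2-SVP in the gas phase, in electronic energy, above the separated molecules. The whole step stands at a reaction energy of -24.3 kcal/mol at M06-2X/6-31G(d)//B3LYP-D3(BJ)/def2-SVP in the gas phase, in electronic energy, between the separate, relaxed molecules of the two sides. With B3LYP-D3(BJ)/def2-SVP as the reference, M06-2X/6-31G(d)//B3LYP-D3(BJ)/def2-SVP gives a barrier, counted from the separated molecules, that is 14.4 kcal/mol higher, in electronic energy in the gas phase.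

And in the other basis set? Here the step has a barrier of 20.2 kcal/mol at M06-2X/6-311+G(d,p)//B3LYP-D3(BJ)/def2-SVP in the gas phase, in electronic energy, above the separated molecules. Beside it stands a reaction energy of -27.4 kcal/mol at M06-2X/6-311+G(d,p)//B3LYP-D3(BJ)/def2-SVP in the gas phase, in electronic energy, between the separate, relaxed molecules of the two sides. With B3LYP-D3(BJ)/def2-SVP as the reference, M06-2X/6-311+G(d,p)//B3LYP-D3(BJ)/def2-SVP gives a barrier, counted from the separated molecules, that is 14.2 kcal/mol higher, in electronic energy in the gas phase.

Two further functionals remain, each in a basis set of its own. What does the first of them give? The same saddle point receives a barrier of 14.8 kcal/mol at PBE0-D3(BJ)/def2-TZVP//B3LYP-D3(BJ)/def2-SVP in the gas phase, in electronic energy, above the separated molecules. The whole step comes to a reaction energy of -28.3 kcal/mol at PBE0-D3(BJ)/def2-TZVP//B3LYP-D3(BJ)/def2-SVP in the gas phase, in electronic energy, between the separate, relaxed molecules of the two sides. With B3LYP-D3(BJ)/def2-SVP as the reference, PBE0-D3(BJ)/def2-TZVP//B3LYP-D3(BJ)/def2-SVP gives a barrier, counted from the separated molecules, that is 8.8 kcal/mol higher, in electronic energy in the gas phase.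

And the last one? The saddle point is assigned a barrier of 15.7 kcal/mol at ωB97X-D/6-311+G(d,p)//B3LYP-D3(BJ)/def2-SVP in the gas phase, in electronic energy, above the separated molecules. The step as a whole stands at a reaction energy of -28.2 kcal/mol at ωB97X-D/6-311+G(d,p)//B3LYP-D3(BJ)/def2-SVP in the gas phase, in electronic energy, between the separate, relaxed molecules of the two sides. With B3LYP-D3(BJ)/def2-SVP as the reference, ωB97X-D/6-311+G(d,p)//B3LYP-D3(BJ)/def2-SVP gives a barrier, counted from the separated molecules, that is 9.7 kcal/mol higher, in electronic energy in the gas phase.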